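A: Start with the drawing: `CC(C)Oc1ccc[c:4]([O:5][C:7](C)=[S:3])c1>>CC(C)Oc1ccc[c:4]([S:3][C:7](C)=[O:5])c1`. C4 is a ring carbon of a benzene ring and carries O5, and an isopropoxy group sits meta to C4 on that ring. O5 links the ring to C7, which bears a methyl group and S3.

B: And on the right-hand side? Which bonds have to change to get there?

A: C4-S3 forms and C4-O5 breaks. O5-C7 rises to a double bond, and C7-S3 drops to a single bond. As drawn, from left to right, this step is a 1,3 shift of an aryl group from oxygen to sulfur in O-aryl thiono compounds.

B: How high is the saddle point between these two structures, and which of its several numbers do we call the barrier? Each kind of energy has its own claim to that name.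

A: Take the convention first: what follows is electronic energy at ωB97M-V/def2-TZVP on geometries from B3LYP-D3(BJ)/def2-SVP in the gas phase, with each barrier counted from the reactant at its lowest located minimum, wherever nothing else is named. For this step the calculation finds a 44.0 kcal/mol barrier above the reactant at its lowest located minimum, in electronic energy at ωB97M-V/def2-TZVP//B3LYP-D3(BJ)/def2-SVP in the gas phase.

B: Where does the barrier stand once zero-point energy enters?

A: That correction leaves a 42.2 kcal/mol barrier above the reactant at its lowest located minimum, in electronic energy with zero-point energy at ωB97M-V/def2-TZVP//B3LYP-D3(BJ)/def2-SVP in the gas phase.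

B: What is the figure in enthalpy?

A: The same saddle point carries a 42.2 kcal/mol barrier above the reactant at its lowest located minimum, in enthalpy at ωB97M-V/def2-TZVP//B3LYP-D3(BJ)/def2-SVP in the gas phase.

B: What does free energy give, in its plain harmonic form?

A: The step has a 42.7 kcal/mol barrier above the reactant at its lowest located minimum, in free energy (harmonic, 1 atm) at ωB97M-V/def2-TZVP//B3LYP-D3(BJ)/def2-SVP in the gas phase.

B: And if the low modes get their separate treatment?

A: The saddle point then carries a 42.4 kcal/mol barrier above the reactant at its lowest located minimum, in free energy (low modes after Grimme, 1 atm) at ωB97M-V/def2-TZVP//B3LYP-D3(BJ)/def2-SVP in the gas phase.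

B: The standard state is still open. What is it, for a free energy?

A: A standard state is the reference assigned to each species, and for a dissolved species the free energy is referred to a fixed molar concentration in place of a fixed gas pressure.

B: What do the two free energies give on that reference?

A: The harmonic treatment gives a 42.7 kcal/mol barrier above the reactant at its lowest located minimum, in free energy (harmonic, 1 M) at ωB97M-V/def2-TZVP//B3LYP-D3(BJ)/def2-SVP in the gas phase. The low-mode treatment gives a 42.4 kcal/mol barrier above the reactant at its lowest located minimum, in free energy (low modes after Grimme, 1 M) at ωB97M-V/def2-TZVP//B3LYP-D3(BJ)/def2-SVP in the gas phase.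

B: Where does the step lead?

A: The step ends with a reaction energy of -12.8 kcal/mol between the minima at the two ends of the path, in electronic energy at ωB97M-V/def2-TZVP//B3LYP-D3(BJ)/def2-SVP in the gas phase.

B: And with the method used for the geometries?

A: The path shows a reaction energy of -12.1 kcal/mol between the minima at the two ends of the path, in electronic energy at B3LYP-D3(BJ)/def2-SVP in the gas phase.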